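`CC/[CH:7]=[N+:3](/C)[O-:9].CO/[CH:5]=[CH:2]/C`

Both reactions start from the same molecule, `CC/[CH:7]=[N+:3](/C)[O-:9]`, and in both it meets an alkene with a methyl group on C2. The reaction of the methoxy member is drawn as `CC/[CH:7]=[N+:3](/C)[O-:9].CO/[CH:5]=[CH:2]/C>>CC[C@@H:7]1[N:3](C)[O:9][C@H:5](OC)[C@H:2]1C`. Two bonds form, C7-C2 and O9-C5. Each of C7-N3 and C2-C5 drops to a single bond. The drawn product holds a ring of five atoms.

One thing differs: the group on C5. The methoxy member uses the alkene `C/[CH:2]=[CH:5]/OC`, the trifluoromethyl member the alkene `C/[CH:2]=[CH:5]/C(F)(F)F`. C5 is itself an atom that takes a new bond, to O9, and the change sits directly on it. What has to be known? Does the swap touch the barrier at all, and in which direction? Does the bond at the changed carbon look any different at the transition state? And what happens to the charges on the reacting atoms?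

The barrier comes to be asked about at once. Energies are given in electronic energy at ωB97M-V/def2-TZVP//B3LYP-D3(BJ)/def2-SVP in the gas phase and a barrier is counted from the separated molecules, unless something else is named. In the calculation, from the methoxy member to the trifluoromethyl member the barrier in electronic energy above the separated molecules at ωB97M-V/def2-TZVP//B3LYP-D3(BJ)/def2-SVP in the gas phase goes up by 1.6 kcal/mol, from 14.1 kcal/mol to 15.7 kcal/mol.

A pair of barriers says nothing yet about the structures behind them, and these have to be looked at one by one. For that comparison, by bond order is meant the Wiberg bond order in the IAO basis, by charge the IAO charge, at B3LYP-D3(BJ)/def2-SVP. Among the computed structures, the transition state is early in both members.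

How far has O9-C5, the bond at the changed carbon, come in each member? The share of its change in bond order that O9-C5 has made at the transition state of the trifluoromethyl member, 35%, is larger than that at the transition state of the methoxy member, 29%. And what of the other new bond, at the opposite end of the forming ring? The two members are about the same in the share of its change in bond order that C7-C2 has made and the charge on C7, all at the transition state.

Where does each step end? Computed from the relaxed molecules, the reaction energy in electronic energy between the separate, relaxed molecules of the two sides at ωB97M-V/def2-TZVP//B3LYP-D3(BJ)/def2-SVP in the gas phase for the methoxy member, -36.4 kcal/mol, is lower than that for the trifluoromethyl member, -31.3 kcal/mol.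

Back at the transition state, the charges remain to be checked, starting with the carbon that carries the group. At that atom, the charge on C5 at the transition state of the methoxy member, 0.11 e, is more positive than that at the transition state of the trifluoromethyl member, -0.16 e. What about its partner in the alkene? Here the charge on C2 at the transition state of the trifluoromethyl member, -0.15 e, is more positive than that at the transition state of the methoxy member, -0.20 e. What does the oxygen that is bonding to C5 carry? The charge on O9 at the transition state of the trifluoromethyl member, -0.42 e, is more positive than that at the transition state of the methoxy member, -0.51 e.

Does the charge on O9 at the transition state go along with the barrier?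

In this pair the lower barrier in electronic energy above the separated molecules at ωB97M-V/def2-TZVP//B3LYP-D3(BJ)/def2-SVP in the gas phase goes with the more negative charge on O9 at the transition state.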